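The reactant is an open-chain nitrone: a carbon-nitrogen double bond whose nitrogen carries a formal positive charge, an oxide oxygen and an ethyl group, and whose carbon carries a methyl group and a hydrogen. The product is a secondary nitroso compound, as the labelled reaction shows: `C/[CH:9]=[N+:1](\[O-:5])[CH2:3]C>>C[CH:9]([N:1]=[O:5])[CH2:3]C`. In the drawing C9-C3 forms and C3-N1 breaks.

Reactant end of the path, transition state, product end: in that order, the labelled atoms' IAO charges, at B3LYP-D3(BJ)/def2-SVP, in e: O5 -0.52, -0.45, -0.24; N1 0.27, 0.06, 0.07; C3 -0.14, -0.16, -0.23; C9 -0.10, 0.02, -0.02. N1 is the central nitrogen, drawn with the formal positive charge in the nitrone and neutral in the nitroso group; among the labelled atoms N1 has become more negative by 0.21 e on the way to the transition state, more than any other. C9 is the methyl-bearing carbon of the carbon-nitrogen double bond, the atom to which the methylene carbon of the ethyl group becomes attached; among the labelled atoms C9 has become more positive by 0.12 e on the way to the transition state, more than any other.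

Once more in the order reactant end of the path, transition state, product end, the bonds that change have these Wiberg orders (IAO basis, at B3LYP-D3(BJ)/def2-SVP): C9-C3 0.00, 0.36, 0.98; C3-N1 0.92, 0.34, 0.01; N1-O5 1.29, 1.47, 1.92; C9-N1 1.55, 1.37, 0.97. C3, the methylene carbon of the ethyl group, spans N1 and C9 at the transition state, and these three atoms form a ring there while O5 stays outside it; among the bonds that form or break the one furthest along at the transition state is C3-N1, which breaks, at 64% of its change in bond order; the one least far along is C9-C3, which forms, at 36%. Over the bonds that form or break (C9-C3 and C3-N1), and not over those that only change their order, the synchronicity at the transition state comes to 0.73; at 1 all of them would have gone through the same share of their change in bond order. Added up over the changing bonds that end at one atom, the Wiberg orders at the reactant end of the path, at the transition state and at the product end come to: N1 (C3-N1, N1-O5 and C9-N1): 3.76, 3.18, 2.90, at the transition state neither lowest nor highest by as much as 0.10; C9 (C9-C3 and C9-N1): 1.55, 1.73, 1.95, at the transition state neither lowest nor highest by as much as 0.10. For this passage of the ethyl group from nitrogen to the neighbouring carbon the calculation gives a barrier of 59.1 kcal/mol in electronic energy above the minimum at the reactant end of the path at ωB97M-V/def2-TZVP//B3LYP-D3(BJ)/def2-SVP in the gas phase.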